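`[CH:1]#[CH:4].c1cncc([S:2][OH:8])c1`

What happens to the barrier of one reaction when the group on S2 changes from 3-pyridyl to difluoromethyl, and nothing else does?

Let us put the 3-pyridyl reaction on the board, `[CH:1]#[CH:4].c1cncc([S:2][OH:8])c1>>c1cncc([S@:2]([CH:4]=[CH2:1])=[O:8])c1`, and beside it the sulfur partner of the other member, `FC(F)[S:2][OH:8]`. The acetylene, `[CH:1]#[CH:4]`, is common to both. Reading the drawing from left to right, we see two bonds form, C4-S2 and C1-H8, and one break, O8-H8. H8 travels from O8 to C1, while S2 picks up C4 and keeps O8 as the oxygen of a sulfoxide. The carbons C1 and C4 become the vinyl group on sulfur.

Now, where does our change sit? The varied group is bonded directly to S2, an atom that gains a bond in this step. It is three bonds away from H8 on the reactant side, with S2 and O8 between them. That leaves us with some open questions. Does the barrier respond at all? Does the atom carrying the group look different at the saddle point? Do the bonds at H8 respond as well? And where does each reaction end?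

Let us fix our conventions: unless the sentence names something else, read every energy as electronic energy at ωB97M-V/def2-TZVP on geometries from B3LYP-D3(BJ)/def2-SVP in the gas phase and every barrier as measured from the separated molecules. On the first question, the calculation is plain: from the 3-pyridyl member to the difluoromethyl member the barrier in electronic energy above the separated molecules at ωB97M-V/def2-TZVP//B3LYP-D3(BJ)/def2-SVP in the gas phase goes up by 1.9 kcal/mol, from 13.5 kcal/mol to 15.4 kcal/mol.

We turn to the two transition states, and the bond orders are of Wiberg's kind, in the IAO basis and the charges are IAO charges, at B3LYP-D3(BJ)/def2-SVP. The group stands on S2, and we begin at that atom: the charge on S2 at the transition state of the 3-pyridyl member, 0.66 e, is more positive than that at the transition state of the difluoromethyl member, 0.61 e. What about the three bonds on our list, and the other reacting atoms? Here the two members are about the same in the C1-H8 distance, the C4-S2 distance, the O8-H8 distance, the charge on C1, the charge on C4, the charge on O8 and the charge on H8, all at the transition state.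

How do the two bonds at H8 stand within each member? We take them one member at a time: at the transition state of the 3-pyridyl member, O8-H8 and C1-H8 are about equally far along, and at the transition state of the difluoromethyl member, C1-H8 and O8-H8 are about equally far along. And where along the path do the saddle points lie? In the calculation, the transition state is central in both members.

Where does each reaction end? For the two products, the reaction energy in electronic energy between the separate, relaxed molecules of the two sides at ωB97M-V/def2-TZVP//B3LYP-D3(BJ)/def2-SVP in the gas phase for the difluoromethyl member, -28.6 kcal/mol, is higher than that for the 3-pyridyl member, -30.6 kcal/mol.

We close with the two barriers once again, on the geometries' own footing: the barrier in electronic energy above the separated molecules at B3LYP-D3(BJ)/def2-SVP in the gas phase for the 3-pyridyl member, 8.1 kcal/mol, is lower than that for the difluoromethyl member, 9.6 kcal/mol.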